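`O[CH:8]=[O:1].C/[N:4]=[CH:5]\N`

Notes to self on the bonds: N4-C8 forms and C5-O1 forms, and both belong to the same step. The drawn structures also show C8-O1 going from double to single, and C5-N4 likewise. No bond on the list breaks outright.

The whole reaction is `O[CH:8]=[O:1].C/[N:4]=[CH:5]\N>>C[N:4]1[C@@H:8](O)[O:1][C@@H:5]1N`. One partner is `[O:1]=[CH:8]O`, where C8 carries a hydroxyl group, a hydrogen and the doubly bonded O1. The other partner is `C/[N:4]=[CH:5]\N`, where N4 carries a methyl group and C5 carries an amino group. The product `C[N:4]1[C@@H:5](N)[O:1][C@@H:8]1O` is a ring of four atoms as drawn, running through N4, C8, O1 and C5. The hydroxyl group stays on C8, the amino group stays on C5, and the methyl group stays on N4.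

At the saddle point the reacting atoms form a ring of four atoms. The saddle point and the minima on both sides were optimised at B3LYP-D3(BJ)/def2-SVP. Every other level below is a single point on those structures.

Questions to keep open while reading on. How high is the barrier at the level that gave the structures? How far does the number differ when a different level is applied to those same structures?

Convention for the energies: what follows is electronic energy at B3LYP-D3(BJ)/def2-SVP in the gas phase wherever nothing else is named, with each barrier counted from the separated molecules.

For the overview, keeping the structures of the saddle point and of the minima on both sides as B3LYP-D3(BJ)/def2-SVP gave them, the barrier in electronic energy above the separated molecules in the gas phase is 33.2 kcal/mol at B3LYP-D3(BJ)/def2-SVP, 37.6 kcal/mol at B3LYP/def2-SVP, 33.4 kcal/mol at M06-2X/def2-TZVP and 32.3 kcal/mol at ωB97M-V/def2-TZVP.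

Now the shifts, one level after another, beginning with the level that shares the basis set of the optimisation. Here, set against B3LYP-D3(BJ)/def2-SVP, B3LYP/def2-SVP//B3LYP-D3(BJ)/def2-SVP raises the barrier, counted from the separated molecules, by 4.4 kcal/mol, both in electronic energy in the gas phase.

Next come the two levels with the other basis set. For one of them, set against B3LYP-D3(BJ)/def2-SVP, M06-2X/def2-TZVP//B3LYP-D3(BJ)/def2-SVP moves the barrier, counted from the separated molecules, by 0.2 kcal/mol, which counts as about the same, both in electronic energy in the gas phase.

For the remaining level, set against B3LYP-D3(BJ)/def2-SVP, ωB97M-V/def2-TZVP//B3LYP-D3(BJ)/def2-SVP moves the barrier, counted from the separated molecules, by 0.9 kcal/mol, which counts as about the same, both in electronic energy in the gas phase.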